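The starting ether is `C=COC/C=C/C(C)(C)C`, written with labels as `CC(C)(C)/[CH:5]=[CH:7]/[CH2:3][O:9][CH:1]=[CH2:4]`. A tert-butyl group sits on C5, one end of a carbon-carbon double bond whose other end is C7. C7 carries the methylene carbon C3, and C3 is bonded to the oxygen O9. On the other side of O9 stands a vinyl group, C1 joined to the terminal methylene C4.

What has to happen to reach `[CH2:3]=[CH:7][C@@H:5]([CH2:4][CH:1]=[O:9])C(C)(C)C`? C4-C5 forms, and O9-C3 breaks. C1-O9 rises to a double bond, which gives the aldehyde group. C3-C7 rises to a double bond, which gives the new terminal vinyl group. C4-C1 drops to a single bond, and C7-C5 drops to a single bond. C5, still bearing the tert-butyl group, becomes a stereocentre. In the transition state the reacting atoms close a ring of six atoms in the boat shape.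

What would one expect from the structures alone? The forecaster reasoned that the boat arrangement would cost extra energy on top of what the chair arrangement would need. It reasoned that the tert-butyl group on the bond-forming terminus should add something further to the barrier. The forecaster judged the carbon-oxygen bond to be weaker and more polarized than the carbon-carbon bond being made, and it thought that the developing carbonyl group would help the oxygen let go. Cleavage was therefore expected to run ahead of bond formation. The forecaster pictured a saddle point midway along the path. It expected a single stage with no intermediate.

Two conventions come before any number. For the energies, the level is B3LYP-D3(BJ)/def2-SVP in the gas phase and the energies are given in electronic energy, unless something else is named; a barrier is counted from the minimum at the reactant end of the path. For the bonds, the bond orders are of Wiberg's kind, in the IAO basis.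

Where do the two ends C4 and C5 stand at the start of the stretch, and is O9 still attached to C3? In the calculation, 2% into the stretch of the path in which the bonds change, the electronic energy at B3LYP-D3(BJ)/def2-SVP in the gas phase stands at 16.7 kcal/mol above the minimum at the reactant end of the path; C4-C5 is 2.75 Å long (bond order 0.03), O9-C3 is 1.50 Å long (0.86).

How high is the top? The path's summit corresponds to a 31.4 kcal/mol barrier in electronic energy above the minimum at the reactant end of the path at B3LYP-D3(BJ)/def2-SVP in the gas phase. A single-point energy on the same geometry yields a 37.5 kcal/mol barrier in electronic energy above the minimum at the reactant end of the path at ωB97M-V/def2-TZVP//B3LYP-D3(BJ)/def2-SVP in the gas phase. As to the height, the blind forecast of 31.0 kcal/mol for the barrier in electronic energy above the minimum at the reactant end of the path at B3LYP-D3(BJ)/def2-SVP in the gas phase came out 0.4 kcal/mol too low, which counts as a hit.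

Where does the summit lie? On that matter, the blind forecast that the transition state would be central holds: judged by how far the bond changes have come, the transition state is central.

Beyond the top, the thing to look at is again the pair of distances, oxygen to C3 and C4 to C5. On the product side of the saddle point, 74% into the stretch of the path in which the bonds change, the electronic energy at B3LYP-D3(BJ)/def2-SVP in the gas phase stands at 21.8 kcal/mol above the minimum at the reactant end of the path; C4-C5 is 2.07 Å long (bond order 0.68), O9-C3 is 2.34 Å long (0.08).

Do the two bonds change in turn? Concerning the sequence, the blind forecast that O9-C3 would change before C4-C5 along the path holds: along the path C4-C5 lags behind O9-C3.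

Does any resting place interrupt the route? The forecast that the path would run in one stage holds: the path runs in one stage.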